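`C[C@@:2]1(C#N)[CH2:9][CH:1]=[N:5]1`

A: C2 carries a methyl group and a cyano group, and it is bonded to N5 and to the methylene carbon C9. C1 bears one hydrogen and is double-bonded to N5. The ring is four-membered. The step as drawn is `C[C@@:2]1(C#N)[CH2:9][CH:1]=[N:5]1>>C/[C:2](C#N)=[N:5]/[CH:1]=[CH2:9]`.

A: As drawn, from left to right, this step is a four-electron ring opening of a 1-azetine.

B: Which bonds change?

A: C9-C2 breaks. C1-N5 drops to a single bond. N5-C2 rises to a double bond, and C9-C1 rises to a double bond.

B: How high is the saddle point of that change? And is there one number for it, or several, once the kind of energy and the level are varied?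

A: Start from the plain case. What follows is electronic energy at ωB97M-V/def2-TZVP on geometries from B3LYP-D3(BJ)/def2-SVP in the gas phase wherever nothing else is named, with each barrier counted from the reactant at its lowest located minimum. The ring opening then has a barrier of 36.4 kcal/mol in electronic energy above the reactant at its lowest located minimum at ωB97M-V/def2-TZVP//B3LYP-D3(BJ)/def2-SVP in the gas phase.

B: That is the bare number. Take the next kind of energy.

A: The step has a barrier of 34.5 kcal/mol in electronic energy with zero-point energy above the reactant at its lowest located minimum at ωB97M-V/def2-TZVP//B3LYP-D3(BJ)/def2-SVP in the gas phase. As a shift, going from electronic energy to electronic energy with zero-point energy at B3LYP-D3(BJ)/def2-SVP in the gas phase lowers the barrier, counted from the reactant at its lowest located minimum, by 1.9 kcal/mol.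

B: Enthalpy next?

A: Enthalpy gives the step a barrier of 34.6 kcal/mol in enthalpy above the reactant at its lowest located minimum at ωB97M-V/def2-TZVP//B3LYP-D3(BJ)/def2-SVP in the gas phase. As a shift, going from electronic energy to enthalpy at B3LYP-D3(BJ)/def2-SVP in the gas phase lowers the barrier, counted from the reactant at its lowest located minimum, by 1.8 kcal/mol.

B: And the free energy of activation: what is it?

A: It is the height of the saddle point over the reactant in the quantity that enters the rate constant of a step. Here the step has a barrier of 34.1 kcal/mol in free energy (harmonic, 1 atm) above the reactant at its lowest located minimum at ωB97M-V/def2-TZVP//B3LYP-D3(BJ)/def2-SVP in the gas phase. As a shift, going from electronic energy to free energy (harmonic, 1 atm) at B3LYP-D3(BJ)/def2-SVP in the gas phase lowers the barrier, counted from the reactant at its lowest located minimum, by 2.3 kcal/mol.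

B: How do the low modes enter?

A: With the treatment after Grimme the step has a barrier of 34.2 kcal/mol in free energy (low modes after Grimme, 1 atm) above the reactant at its lowest located minimum at ωB97M-V/def2-TZVP//B3LYP-D3(BJ)/def2-SVP in the gas phase. As a shift, going from electronic energy to free energy (low modes after Grimme, 1 atm) at B3LYP-D3(BJ)/def2-SVP in the gas phase lowers the barrier, counted from the reactant at its lowest located minimum, by 2.2 kcal/mol.

B: And the standard state?

A: Moving it, the harmonic treatment gives a barrier of 34.1 kcal/mol in free energy (harmonic, 1 M) above the reactant at its lowest located minimum at ωB97M-V/def2-TZVP//B3LYP-D3(BJ)/def2-SVP in the gas phase. The treatment after Grimme gives a barrier of 34.2 kcal/mol in free energy (low modes after Grimme, 1 M) above the reactant at its lowest located minimum at ωB97M-V/def2-TZVP//B3LYP-D3(BJ)/def2-SVP in the gas phase.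

B: Now hold the geometries and change the level.

A: With the saddle point and the minima on both sides kept as optimised at B3LYP-D3(BJ)/def2-SVP, the barrier in electronic energy above the reactant at its lowest located minimum in the gas phase comes to 31.6 kcal/mol at B3LYP-D3(BJ)/def2-SVP, 32.3 kcal/mol at B3LYP-D3(BJ)/6-31G(d), 30.4 kcal/mol at B3LYP-D3(BJ)/def2-TZVP, 36.7 kcal/mol at ωB97X-D/def2-TZVP and 36.4 kcal/mol at ωB97M-V/def2-TZVP.

B: And each against the level of the geometries?

A: In electronic energy in the gas phase, the change from B3LYP-D3(BJ)/def2-SVP to B3LYP-D3(BJ)/6-31G(d)//B3LYP-D3(BJ)/def2-SVP moves the barrier, counted from the reactant at its lowest located minimum, by 0.7 kcal/mol, which counts as about the same. Next, in electronic energy in the gas phase, the change from B3LYP-D3(BJ)/def2-SVP to B3LYP-D3(BJ)/def2-TZVP//B3LYP-D3(BJ)/def2-SVP lowers the barrier, counted from the reactant at its lowest located minimum, by 1.2 kcal/mol. Last, in electronic energy in the gas phase, the change from B3LYP-D3(BJ)/def2-SVP to ωB97X-D/def2-TZVP//B3LYP-D3(BJ)/def2-SVP raises the barrier, counted from the reactant at its lowest located minimum, by 5.1 kcal/mol.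

B: Where does the step lead?

A: The ring opening has a reaction energy of -3.2 kcal/mol in electronic energy between the minima at the two ends of the path at ωB97M-V/def2-TZVP//B3LYP-D3(BJ)/def2-SVP in the gas phase. The geometry's own level gives a reaction energy of -9.1 kcal/mol in electronic energy between the minima at the two ends of the path at B3LYP-D3(BJ)/def2-SVP in the gas phase.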